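Two molecules, and I start with what sits on the reacting atoms. In `CC(=O)N(C)[C:6](C)=[CH2:5]`, C6 carries a methyl group and a nitrogen, and that nitrogen bears a methyl group and an acetyl group. C5 is a methylene end. C5 and C6 share the double bond. In `[CH:3]#[N+:7][NH-:9]`, C3 holds one hydrogen and a triple bond to N7. N7 carries the formal positive charge. N9 holds one hydrogen and the formal negative charge. C3 and N9 are the two ends of the chain, and N7 stands between them.

The chain must close onto the double bond. I see two ways to do it, each with the same five ring atoms: C3, N7, N9, C5 and C6. On the substituted carbon at nitrogen path, C3-C5 forms and N9-C6 forms: `[CH:3]#[N+:7][NH-:9].CC(=O)N(C)[C:6](C)=[CH2:5]>>CC(=O)N(C)[C@@:6]1(C)[NH:9][N:7]=[CH:3][CH2:5]1`. On the substituted carbon at carbon path, C3-C6 forms and N9-C5 forms: `[CH:3]#[N+:7][NH-:9].CC(=O)N(C)[C:6](C)=[CH2:5]>>CC(=O)N(C)[C@:6]1(C)[CH:3]=[N:7][NH:9][CH2:5]1`. I note what they share. C5-C6 drops to a single bond on both, and C3-N7 ends up as a double bond on both.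

The fork is clear. Now for what one would expect from the structures. The amide nitrogen should push lone-pair density into the double bond. That should make C5 the electron-rich end and leave partial positive charge on C6. The forecaster reasoned that C3 would be the electron-poor terminus and that N9 would be the nucleophilic end. The forecaster reasoned that C3 would pair with C5 and that N9 would pair with C6. The rival pairing would set nucleophilic end against nucleophilic end, and it would set C3 against an already electron-poor C6. The forecaster expected that the substituted carbon at nitrogen path would have the lower barrier. The forecaster guessed a definite size for the gap as well.

What follows is electronic energy at ωB97M-V/def2-TZVP on geometries from B3LYP-D3(BJ)/def2-SVP in the gas phase wherever nothing else is named, with each barrier counted from the separated molecules. For the order of the two barriers, the blind forecast that the substituted carbon at nitrogen path would have the lower barrier holds: the barrier in electronic energy above the separated molecules at ωB97M-V/def2-TZVP//B3LYP-D3(BJ)/def2-SVP in the gas phase on the substituted carbon at nitrogen path, 10.4 kcal/mol, is lower than that on the substituted carbon at carbon path, 12.9 kcal/mol. The blind forecast of 4.0 kcal/mol for the gap by which the substituted carbon at nitrogen path would lie below the other, both barriers taken in electronic energy above the separated molecules at ωB97M-V/def2-TZVP//B3LYP-D3(BJ)/def2-SVP in the gas phase, came out 1.5 kcal/mol too large, which counts as a hit.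

I write the result down. The substituted carbon at nitrogen path is favoured over the substituted carbon at carbon path, of the paths computed, and the barrier in electronic energy above the separated molecules at ωB97M-V/def2-TZVP//B3LYP-D3(BJ)/def2-SVP in the gas phase of the substituted carbon at nitrogen path lies 2.5 kcal/mol below that of the substituted carbon at carbon path. The products differ as well: the reaction energy in electronic energy between the separate, relaxed molecules of the two sides at ωB97M-V/def2-TZVP//B3LYP-D3(BJ)/def2-SVP in the gas phase on the substituted carbon at nitrogen path, -68.4 kcal/mol, is lower than that on the substituted carbon at carbon path, -62.8 kcal/mol. The barriers also come in a second set: the barrier in electronic energy above the separated molecules at B3LYP-D3(BJ)/def2-SVP in the gas phase on the substituted carbon at carbon path, 9.5 kcal/mol, is higher than that on the substituted carbon at nitrogen path, 6.0 kcal/mol.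

Next I go to the transition states themselves. Both have the reacting atoms in a ring of five. The bond orders are of Wiberg's kind, in the IAO basis and the charges are IAO charges, at B3LYP-D3(BJ)/def2-SVP. Where do they sit on the path? The transition state is early in both paths. How far have the forming bonds come? The mean share of their change in bond order that the two forming bonds have made at the transition state of the substituted carbon at carbon path, 28%, is larger than that at the transition state of the substituted carbon at nitrogen path, 22%. Do the two bonds keep pace? The synchronicity at the transition state of the substituted carbon at carbon path, 1.00, is larger than that at the transition state of the substituted carbon at nitrogen path, 0.56. Bond by bond, C3-C5 is further along than N9-C6 at the transition state of the substituted carbon at nitrogen path, and N9-C5 and C3-C6 are about equally far along at the transition state of the substituted carbon at carbon path.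

I turn to charge. The alkene carbons come next, with -0.35 e on C5 at the transition state of the substituted carbon at nitrogen path and 0.16 e on C6. Beside them stand -0.28 e on C5 at the transition state of the substituted carbon at carbon path and 0.08 e on C6. At the carbon end of the chain, the charge on C3 at the transition state of the substituted carbon at carbon path, -0.14 e, and that at the transition state of the substituted carbon at nitrogen path, -0.16 e, are about the same. At the nitrogen end, the charge on N9 at the transition state of the substituted carbon at nitrogen path, -0.43 e, is more negative than that at the transition state of the substituted carbon at carbon path, -0.34 e.

Does the charge on N9 at the transition state go along with the barrier here?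

In this pair the lower barrier in electronic energy above the separated molecules at ωB97M-V/def2-TZVP//B3LYP-D3(BJ)/def2-SVP in the gas phase goes with the more negative charge on N9 at the transition state.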